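On seeing the structures, the forecaster thought of an acyl shift joined to a ring opening. The reactant `C[C:3](=O)[C@:9]1(N)[C@@H:1](C)[NH:4]1` is a three-membered ring of C9, C1 and N4. C9 bears the acetyl group through C3 and also an amino group, and C1 bears a methyl group. The product `C[C:3](=O)[NH:4]/[C:9](N)=[CH:1]/C` is an open chain in which the acetyl carbon is bonded to nitrogen. Between the two drawings C3-C9 breaks, N4-C1 breaks and N4-C3 forms, while C9-C1 rises to a double bond. The four reacting atoms C3, C9, C1 and N4 make up a ring at the transition state.

The forecaster pictured N4 turning its lone pair onto the carbonyl carbon while it was still tied to C9. It reasoned that the carbonyl oxygen would take up the negative charge that develops. The amino group on C9 was thought to donate into that carbon as the bond to the acetyl group lengthens. The forecaster argued that both partners of the migrating acetyl carbon would be present at once, so the new bond to nitrogen should be somewhat beyond the middle of its formation. The old bond to carbon was expected to stand about at the middle of its breaking. From these two estimates the forecaster concluded that the transition state would be central, and it guessed a length for each of the two bonds accordingly. For the barrier the forecaster reasoned that opening the small ring and the two donor groups would keep the cost below that of a bare acyl shift. It thought also that three bonds reorganising at once and a weakly nucleophilic ring nitrogen should keep the cost from being small.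

The geometry of the saddle point comes next. The calculation gives 1.66 Å for C3-C9 and 2.11 Å for N4-C1 and 1.50 Å for N4-C3 at the transition state. The two bonds to nitrogen can be set side by side: N4-C3 at the transition state, 1.50 Å, is shorter than N4-C1, 2.11 Å. For what follows, charges are IAO charges and bond orders are Wiberg bond orders in the IAO basis, at B3LYP-D3(BJ)/def2-SVP on the data set's geometries. The calculation gives a bond order of 0.86 for N4-C3 at the transition state and a bond order of 1.35 for C9-C1. For the two breaking bonds, the bond order of C3-C9 at the transition state, 0.65, is larger than that of N4-C1, 0.40. On how far each bond has changed: C3-C9 stands at 32% of its change in bond order at the transition state, N4-C1 stands at 62% of its change in bond order, and N4-C3 stands at 72% of its change in bond order. On the acetyl carbon's two bonds: at the transition state, C3-C9 is less advanced than N4-C3. On the two breaking bonds: at the transition state, N4-C1 is further along than C3-C9. Over all three, the three forming and breaking bonds have made 55% of their change in bond order on average at the transition state. The charges that the calculation gives show C3 with a charge of 0.38 e and N4 with a charge of -0.38 e.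

With the geometry in hand the question is how high the saddle point stands. On the convention: barriers are counted from the reactant as the data set optimised it on its own; unless something else is named they are given in electronic energy, in the gas phase, at B3LYP-D3/TZVP. The energies are the RGD1 data set's own, at B3LYP-D3/TZVP; the set assigned the saddle point to this reaction with a trained classifier and reports no path followed from it at a DFT level; bond orders and charges are ours, at B3LYP-D3(BJ)/def2-SVP on the data set's geometries. The data set lists this step in the opposite direction: the side told here as the reactant is the one that it lists as the product, and the barrier told here is counted from the data set's own energies of the saddle point and of that side. The calculation gives a 63.6 kcal/mol barrier in electronic energy at B3LYP-D3/TZVP in the gas phase (above the reactant as the data set optimised it on its own). Between the two sides it gives a reaction energy of -28.3 kcal/mol in electronic energy at B3LYP-D3/TZVP in the gas phase (between the molecules of the two sides, each as the data set optimised it on its own). For the back reaction it gives a reverse barrier of 91.9 kcal/mol in electronic energy at B3LYP-D3/TZVP in the gas phase (above the product as the data set optimised it on its own).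

The verdicts are taken item by item. On the position of the saddle point: the blind forecast that the transition state would be central holds: the saddle point is central. On the breaking bond of the acetyl carbon: the blind forecast of 1.98 Å for C3-C9 at the transition state came out 0.32 Å too long. On the forming bond: the forecast of 1.70 Å for N4-C3 came out 0.20 Å too long. On the height: the blind forecast of 31.0 kcal/mol for the barrier in electronic energy at B3LYP-D3/TZVP in the gas phase (above the reactant as the data set optimised it on its own) came out 32.6 kcal/mol too low.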